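The bonds to be broken in `COC[C@@]1(C(=O)OC)C[C@@H:6]2[CH:4]=[CH:3][C@H:8]1[N:2]=[N:7]2>>COC[C@@]1(C(=O)OC)C[CH:6]=[CH:4][CH:3]=[CH:8]1.[N:7]#[N:2]` are C6-N7 and N2-C8, each of which joins a ring carbon to one end of a nitrogen bridge. As drawn, from left to right, this step is a retro-Diels-Alder loss of dinitrogen from the bicyclic adduct of an azine and an alkene. The reactant, `COC[C@@]1(C(=O)OC)C[C@@H:6]2[CH:4]=[CH:3][C@H:8]1[N:2]=[N:7]2`, has two bridgehead carbons, C6 and C8, and each bears one hydrogen. Three bridges of two atoms link these bridgeheads. One is the pair N7 and N2, joined by a double bond, with N7 on C6 and N2 on C8. One is the alkene pair C4 and C3, each with one hydrogen, with C4 on C6 and C3 on C8. The third is saturated and its two carbons carry no labels: a methylene group stands on C6, and a quaternary carbon stands on C8. That quaternary carbon bears a methoxymethyl group and a methyl ester group. The carbons of the last two bridges make up a six-membered ring. Once C6-N7 and N2-C8 are broken, the two nitrogens leave as `[N:7]#[N:2]`, and N7-N2 becomes a triple bond. C6-C4 and C8-C3 each rise to a double bond, and C3-C4 drops to a single bond. The new ring, `COC[C@]1(C(=O)OC)[CH:8]=[CH:3][CH:4]=[CH:6]C1`, has two conjugated double bonds, and C6 and C8 now bear one hydrogen each and no nitrogen. Both barriers are electronic energies in the gas phase, counted from the reactant at its lowest located minimum, on geometries from B3LYP-D3(BJ)/def2-SVP. This step's barrier is 8.3 kcal/mol at B3LYP-D3(BJ)/def2-SVP and 7.4 kcal/mol at B3LYP-D3(BJ)/def2-TZVP: it moves by -0.9 kcal/mol. The 376 steps of its class computed alike show -1.3 kcal/mol in the median for that change, eight of ten between -1.5 kcal/mol and -1.1 kcal/mol: this step lies over the upper end of that span. For a next step computed alike expect the barrier at B3LYP-D3(BJ)/def2-TZVP within 0.2 kcal/mol of its barrier at B3LYP-D3(BJ)/def2-SVP plus the class's median: of the steps counted, eight of ten or more bear that out. With nothing added this step's barriers at B3LYP-D3(BJ)/def2-SVP and at B3LYP-D3(BJ)/def2-TZVP lie 0.9 kcal/mol apart; with the median added the sum reads 7.0 kcal/mol and misses by 0.4 kcal/mol: outside the allowance. This step belongs to the 376 steps counted.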